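Start with what hangs on the reacting carbons. In `CO[CH:4]=[C:7]=O` a methoxy group sits on C4, and C4 carries one hydrogen. Next to it stands C7, the carbon that holds the oxygen. In `CC(C)[CH:8]=[C:6]=O` an isopropyl group sits on C8, which also carries one hydrogen, and next to it stands C6, again the carbon that holds the oxygen. The step as drawn is `CO[CH:4]=[C:7]=O.CC(C)[CH:8]=[C:6]=O>>CO[C@H:4]1[C:7](=O)[C@H:8](C(C)C)[C:6]1=O`. The step drawn here, read from left to right, is a [2+2] cycloaddition of two ketenes to a cyclobutane-1,3-dione.

Each new bond joins a carbon bearing a substituent to an oxygen-bearing carbon of the other molecule. C4-C6 forms and C7-C8 forms, while C4-C7 and C8-C6 drop to single bonds. The drawn product is a four-membered ring of carbon atoms with its two carbonyl groups across from each other, and the methoxy and isopropyl groups sit on the other two corners.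

From the structures the forecaster expected the methoxy group to push electron density onto C4 and make it the most nucleophilic atom of the pair, but that premise is mistaken: methoxy gives its π density to the far carbon, C7, and it is the ketene unit itself that makes C4 nucleophilic. The forecaster reasoned that C7 beside it would be somewhat deactivated as an electrophile. The isopropyl group on C8 would be only weakly donating, which would leave C6 a good electrophile and C8 a modest nucleophile. First contact should therefore be C4 reaching toward C6. The forecaster pictured a zwitterion-like arrangement once that bond was largely built. Closure of C7-C8 should then meet little further resistance. The two molecules should also approach roughly perpendicular to each other, and that too should put one bond ahead of the other at the saddle point. The forecaster judged the pair well polarized and based its estimate of the barrier on that. The forecaster judged that the transition state would be central. The forecaster concluded that so uneven a pair of bonds would make the path run in two stages through a single saddle.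

Now the path itself, from the reactant end onward. Unless something else is named, an energy here is an electronic energy at B3LYP-D3(BJ)/def2-SVP in the gas phase, and a barrier is counted from the complex of the two partners. The bond orders are of Wiberg's kind, in the IAO basis.

The place to look is the gap across each of the two bonds that form, C4-C6 and C7-C8, along with the energy of the whole system. At 25% of the stretch of the path in which the bonds change the electronic energy at B3LYP-D3(BJ)/def2-SVP in the gas phase is 19.3 kcal/mol above the complex of the two partners, with C4-C6 at 1.82 Å (bond order 0.53), C7-C8 at 2.78 Å (0.09).

Where does the transition state lie? The transition state comes at 28% of the stretch of the path in which the bonds change. The blind forecast that the transition state would be central does not hold: judged by how far the bond changes have come, the transition state is early.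

How high is the climb to that point? The calculation finds a barrier in electronic energy above the complex of the two partners at B3LYP-D3(BJ)/def2-SVP in the gas phase that comes to 19.4 kcal/mol. Beside it stands a barrier in electronic energy above the complex of the two partners at ωB97M-V/def2-TZVP//B3LYP-D3(BJ)/def2-SVP in the gas phase that comes to 20.2 kcal/mol. On the height, the blind forecast of 26.0 kcal/mol for the barrier in electronic energy above the complex of the two partners at B3LYP-D3(BJ)/def2-SVP in the gas phase was 6.6 kcal/mol too high.

Do the two bonds change together or one after the other? In the optimised saddle structure, at the transition state, C4-C6 is further along than C7-C8. Along the path, C4-C6 is half changed at 23% of the stretch of the path in which the bonds change, and C7-C8 is half changed at 58% of that stretch. The blind forecast that C4-C6 would change before C7-C8 along the path holds: along the path C7-C8 lags behind C4-C6.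

Then there is the overall course of the energy. The forecast that the path would run in two stages does not hold: the path has a single stage.

Now look at the same two gaps once more, near the close of the stretch, and compare them with the ring bonds a chemist would draw. At 98% of the stretch of the path in which the bonds change the electronic energy at B3LYP-D3(BJ)/def2-SVP in the gas phase is 6.6 kcal/mol below the complex of the two partners, with C4-C6 at 1.55 Å (bond order 0.90), C7-C8 at 1.67 Å (0.84). At 98% of that stretch the path is not yet at its end: the energy there lies 21.4 kcal/mol above the minimum at the product end of the path. Over the whole path the calculation finds a reaction energy of -28.0 kcal/mol in electronic energy between the minima at the two ends of the path at B3LYP-D3(BJ)/def2-SVP in the gas phase.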